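Start with the groups at the reacting atoms, in the reaction as drawn: `Brc1ccc(/[C:4]([CH3:9])=[CH:1]/[CH:8]=[O:6])cc1>>Brc1ccc([C:4](=[CH2:9])/[CH:1]=[CH:8]\[OH:6])cc1`. In the reactant, C4 carries the methyl carbon C9 and a para-bromophenyl ring, and it is double-bonded to C1. C1 bears one hydrogen and the aldehyde carbon C8, and C8 bears one hydrogen and the carbonyl oxygen O6. The step drawn here, read from left to right, is a [1,5] sigmatropic shift of hydrogen from a methyl group, cis to the carbonyl group, to the oxygen of an enone or enal, giving a dienol. The hydrogen that shifts is H9, one of the three on C9. H9-C9 breaks and H9-O6 forms. C9-C4 rises to a double bond, C4-C1 drops to a single bond, C1-C8 rises to a double bond and C8-O6 drops to a single bond. New in the product are a hydroxyl group on C8, made of O6 and H9, and a methylene end on C4, made of C9 and its two remaining hydrogens. As drawn, O6 and C4 stand cis across C1-C8.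

Electronic energies in the gas phase, barriers from the reactant at its lowest located minimum; both levels on geometries from B3LYP-D3(BJ)/def2-SVP. The barrier of this step: 26.2 kcal/mol at B3LYP-D3(BJ)/def2-SVP; 26.9 kcal/mol at B3LYP-D3(BJ)/def2-TZVP; the move, +0.7 kcal/mol. Its class, 225 steps computed alike, has a median of +1.1 kcal/mol for that change, with eight of ten from +0.7 kcal/mol to +1.7 kcal/mol: this step lies at the lower edge of that span. The B3LYP-D3(BJ)/def2-TZVP barrier of a next step computed alike is estimated from its B3LYP-D3(BJ)/def2-SVP barrier by adding the class's median, and 0.6 kcal/mol is the allowance: in eight of ten cases or more a counted step stayed within the allowance. Left as it stands, this step's 26.2 kcal/mol at B3LYP-D3(BJ)/def2-SVP lies 0.7 kcal/mol from its barrier at B3LYP-D3(BJ)/def2-TZVP; after the median is added the sum, 27.3 kcal/mol, stands 0.4 kcal/mol away, within the allowance. The 225 steps counted include this step.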